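Two bonds have to be broken in `COC(=O)[C:7]1=[CH:8][C@H:9]2[C@@](C)(SC)C[C@@H:1]1[O:2][C:4]2=O>>COC(=O)[C:7]1=[CH:1]C[C@](C)(SC)[CH:9]=[CH:8]1.O=[C:4]=[O:2]`, C9-C4 and C1-O2. As drawn, from left to right, this step is a retro-Diels-Alder loss of carbon dioxide from the bicyclic adduct of a 2-pyrone and an alkene.

The reactant is a bicyclic lactone built on a six-membered carbocycle, which holds one carbon-carbon double bond and is spanned by a lactone bridge of two atoms. C1 and C9 are the bridgeheads, each bearing one hydrogen, and O2 and C4 form the bridge between them: O2 is the ring oxygen on C1, and C4 is the carbonyl carbon on C9. C7 and C8 make up the double bond of the ring: C7 bears the methyl ester group and is joined to C1, while C8 bears a hydrogen and is joined to C9. Next to C9 stands a quaternary carbon with a methyl group and a methylthio group, and a methylene group links that carbon to C1.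

C4 and O2 leave as carbon dioxide, in which O2-C4 rises to a double bond and C4 holds two double bonds to oxygen. The carbocycle that remains is a cyclohexadiene: C9-C8 and C7-C1 each rise to a double bond, and C8-C7 drops to a single bond. The new diene runs from C1 through C7 and C8 to C9, with the ester group on an inner carbon of that diene, and C1 and C9 at its ends each bear one hydrogen.

Barriers from the reactant at its lowest located minimum, in electronic energy, in the gas phase, on geometries optimised at B3LYP-D3(BJ)/def2-SVP. Between B3LYP-D3(BJ)/def2-SVP and ωB97M-V/def2-TZVP this step's barrier moves by +6.4 kcal/mol: from 30.8 kcal/mol to 37.2 kcal/mol. Its class, 244 steps computed alike, has a median of +6.9 kcal/mol for that change, with eight of ten from +6.3 kcal/mol to +7.3 kcal/mol: this step lies inside that span. For a next step of this class computed alike, add the class's median to its barrier at B3LYP-D3(BJ)/def2-SVP and allow 0.6 kcal/mol either way for the barrier at ωB97M-V/def2-TZVP: it held in eight of ten or more of these steps. Left as it stands, this step's 30.8 kcal/mol at B3LYP-D3(BJ)/def2-SVP lies 6.4 kcal/mol from its barrier at ωB97M-V/def2-TZVP; the sum with the median, 37.7 kcal/mol, is 0.5 kcal/mol off, within the allowance. This step is itself among the 244 steps counted.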